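Which bonds have to be made and broken in `[CH2:1]=[O+:6][O-:2].Clc1ccccc1C[OH:7]>>Clc1ccccc1C[O:7][CH2:1][O:6][OH:2]`, and what stands at the reacting atoms on each side? As drawn, from left to right, this step is an addition of the O-H bond of a single water or alcohol molecule across a carbonyl oxide, computed in the gas phase.

C1-O7 and O2-H7 have to be made, and O7-H7 has to be broken. The left side holds two molecules. The carbonyl oxide `[CH2:1]=[O+:6][O-:2]` is a three-atom chain of C1, O6 and O2: C1 is a methylene end bearing two hydrogens, joined by a double bond to O6, which carries a formal positive charge, and O2 is the terminal oxygen with a formal negative charge. The alcohol `[OH:7]Cc1ccccc1Cl` is a benzene ring with a chlorine atom and a hydroxymethyl group on neighbouring ring carbons; O7 is the oxygen of that hydroxymethyl group and H7 is its hydrogen. The right side holds one molecule, `[OH:2][O:6][CH2:1][O:7]Cc1ccccc1Cl`, with no formal charges. In it, C1 is a methylene carbon bearing O7 and O6, C1-O6 drops to a single bond, and O7 is an ether oxygen between C1 and the benzylic carbon. O6, O2 and H7 are the hydroperoxide group of the product.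

Throughout this class two molecules become one; both reaction energies are differences between the separate, relaxed molecules of the two sides, product side less reactant side; energies, geometries and harmonic frequencies alike come from B3LYP-D3(BJ)/def2-SVP, gas phase; each species counts as an ideal gas at 1 atm, 298.15 K. This step has an electronic reaction energy of -56.2 kcal/mol; in free energy it stands at -40.9 kcal/mol: a correction of +15.3 kcal/mol. +12.3 kcal/mol is the entropy term by itself: two freely moving molecules have become one, which trades translation and rotation for vibration; zero-point energy and thermal enthalpy make up the other +3.0 kcal/mol of the correction. Across all classes, over 22,021 computed steps in which two molecules become one (none larger than 28 non-hydrogen atoms), the middle one of the corrections is +18.1 kcal/mol; four in five stay between +16.1 kcal/mol and +19.7 kcal/mol; a step of an unknown class can go by this: add 18.1 kcal/mol to its electronic reaction energy, give or take 2.0 kcal/mol. That count is mostly of cycloadditions, though, and a whole class of any kind can lie outside its margin, often at about 15 kcal/mol. Among 95 counted steps of this class the median correction is +15.4 kcal/mol; +13.6 kcal/mol to +16.6 kcal/mol holds four in five; the step told here stands inside that range. The finer rule puts the reaction energy in free energy of a further step of the class at its electronic reaction energy plus 15.4 kcal/mol, margin 1.8 kcal/mol (how far that range reaches from its median); a margin here is on the correction alone, not on the reaction energy's own accuracy. Worked on this step, the rule by the count of molecules gives -38.1 kcal/mol; computed: -40.9 kcal/mol; 2.8 kcal/mol apart, outside the count's margin of 2.0 kcal/mol. Worked with the class's median, -56.2 kcal/mol plus 15.4 kcal/mol comes to -40.8 kcal/mol, 0.1 kcal/mol from the computed -40.9 kcal/mol, inside the class's margin of 1.8 kcal/mol; of the two the class's rule lands nearer.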